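The drawing in front of me is `C/C(OC(C)(C)C)=[C:1]1/[CH2:2][C:6](=O)[O:4]1>>CC(OC(C)(C)C)=[C:1]=[O:4].O=[C:6]=[CH2:2]`. The step drawn here, read from left to right, is a [2+2] cycloreversion of a 4-alkylidene beta-lactone to two ketenes.

The molecule on the left holds a four-membered ring. C1 is a ring carbon with no hydrogen: it is bonded to the ring oxygen O4 and the methylene carbon C2, and a double bond leads out of the ring to a carbon bearing a methyl group and a tert-butoxy group. C6 is the carbonyl carbon of the lactone, with a double bond to its own oxygen and single bonds to C2 and O4. C2 carries two hydrogens besides its two ring neighbours. Two bonds break, C2-C1 and C6-O4. C2-C6 rises to a double bond in `[CH2:2]=[C:6]=O`, with C2 as its methylene end and C6 as its central carbon. O4-C1 rises to a double bond in `CC(=[C:1]=[O:4])OC(C)(C)C`, with C1 as its central carbon and O4 as its oxygen.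

Nothing was optimised in a solvent model: the gas-phase geometries are kept, and the energy in such a model is computed on them as they are; as its zero a barrier has the reactant at its lowest located minimum; every barrier here is an electronic energy at B3LYP-D3(BJ)/def2-SVP. This step's barrier stands at 48.3 kcal/mol in the gas phase and at 43.9 kcal/mol in a conductor-like polarizable continuum model of acetonitrile, a shift of -4.4 kcal/mol with the change of medium. Among the steps counted for the class, 55 in all, the barrier shifts by a median of -4.7 kcal/mol, in eight of ten steps by -7.1 kcal/mol to -2.9 kcal/mol; this step is one of the counted; it lies within that span. Turning to a further step of this class, to get the barrier in the conductor-like model of acetonitrile, take 4.7 kcal/mol off the one in the gas phase; the margin that goes with the estimate is 2.4 kcal/mol, the farthest that the span runs from its median; what the margin covers is the shift's spread among the counted steps, not a model's error; more than half of the median shift is margin here (2.4 kcal/mol of 4.7 kcal/mol): the direction carries to a further step, the size much less so. With this step's own numbers the rule reads 48.3 kcal/mol less 4.7 kcal/mol, or 43.6 kcal/mol, while the conductor-like model of acetonitrile gives 43.9 kcal/mol; the two lie 0.3 kcal/mol apart, inside the margin; the barrier in the gas phase, left as it is, lies 4.4 kcal/mol from the value computed in the conductor-like model of acetonitrile.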